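In the case under discussion, the forecaster could see the structures on both sides of one step, the bonds that change and the question put to it, and it could see no calculated number. The step as drawn is `CC[C@H](c1ccc(OC)cc1)NC(c1cnn2cc(C3CC3)c[n:2]c21)=O.C[CH2:3][Br:1]>>c1c(ccc(OC)c1)[C@H](NC(=O)c1c2[n+:2](cc(cn2nc1)C1CC1)[CH2:3]C)CC.[Br-:1]`. The step is a halide displacement at carbon by a pyridine-type nitrogen.

The substrate is a fused bicyclic heteroarene of one five-membered and one six-membered ring, carrying a cyclopropyl group and a carboxamide. The amide nitrogen bears a stereogenic carbon with an ethyl group and a methoxyphenyl group. N2 is a ring nitrogen of the six-membered ring, and C3 is the methylene carbon of the bromoethane, bonded to Br1. N2-C3 forms and C3-Br1 breaks. The product side has a formal positive charge on N2, beside a bromide ion.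

The forecaster reasoned that two neutral molecules would have to become a separating ion pair with nothing around them to stabilise it. It expected that demand to push the barrier up. N2 was thought to be a weakly basic nitrogen, further deactivated by the fused rings and the carboxamide. The forecaster thought the methyl group on C3 should add a further cost. The forecaster reasoned that the large, polarisable substrate should offset some of this through contact with the developing charges. Bromide should also help as a good leaving group. The forecaster concluded that a single estimate of the barrier should balance both sets of effects. On the geometry, the forecaster reasoned that charge separation should advance only where the new bond could compensate for it. It expected N2 to be close to bonding at the transition state and C3-Br1 to be stretched beyond its normal length.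

The structures and energies rest on a neural network potential, OrbMol v2. For the numbers that concern the energy, the zero is the separated molecules, in gas-phase electronic energy, unless said otherwise. The calculation arrives at a barrier of 33.2 kcal/mol. The blind forecast of 27.0 kcal/mol for the barrier lies 6.2 kcal/mol under the calculated value. The barrier is that of a single starting conformer.

The geometry comes next. GFN2-xTB supplied charges and Wiberg bond orders. The optimised saddle point has an angle N2-C3-Br1 of 165° at the saddle. Its two changing bonds appear as N2-C3 with a bond order of 0.38 in the transition structure and C3-Br1 with a bond order of 0.49.

For lengths, two reference values frame the comparison. The bromoethane shows C3-Br1 measuring 1.96 Å at the path's reactant end, and the product shows an N2-C3 length of 1.50 Å at the path's product end. Between these pictures, the computed saddle point has an N2-C3 length of 1.93 Å at the transition state. The forecast of 1.98 Å for N2-C3 is 0.05 Å longer than the calculated value. The bond to bromine in that structure comes out as a C3-Br1 distance of 2.57 Å at the transition state. The guess of 2.53 Å for C3-Br1 is 0.04 Å shorter than the calculated value. The potential was fitted to ωB97M-V with def2-TZVPD.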